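Which bonds have to be made and broken in `O=[S:10]1(=O)[CH2:6][CH:8]=[CH:9][CH:5]=[C:1](C2OCCO2)[CH2:2]1>>O=[S:10]=O.C1COC([C:1](/[CH:5]=[CH:9]\[CH:8]=[CH2:6])=[CH2:2])O1`?

The step drawn here, read from left to right, is a cheletropic loss of sulfur dioxide from a 2,7-dihydrothiepine 1,1-dioxide to a hexa-1,3,5-triene whose middle double bond is cis along the chain.

C6-S10 and C2-S10 break, two bonds that both end at S10. C6-C8, C9-C5 and C1-C2 each rise to a double bond, while C8-C9 and C5-C1 each drop to a single bond.

What does the reactant look like around those bonds? It has a seven-membered ring of S10, C6, C8, C9, C5, C1 and C2. S10 carries two doubly bonded oxygens and stands between the methylene carbons C6 and C2.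

What sits at the carbon atoms of the ring? C8, C9 and C5 each bear one hydrogen. C1 bears no hydrogen: it carries a five-membered ring of two oxygens and three carbons, attached through the carbon between the oxygens.

What comes out of the step? S10 leaves with its two oxygens as sulfur dioxide, `O=S=O`. The seven-membered ring is open in `[CH2:6]=[CH:8]/[CH:9]=[CH:5]\[C:1](=[CH2:2])C1OCCO1`, and C6 and C2 are the two methylene ends of its chain.

On geometries from B3LYP-D3(BJ)/def2-SVP throughout: electronic energies in the gas phase, with barriers from the reactant at its lowest located minimum.

Between B3LYP/def2-SVP and B3LYP-D3(BJ)/def2-SVP this step's barrier moves by +0.7 kcal/mol: from 19.3 kcal/mol to 20.0 kcal/mol. Of its class 137 steps are computed alike: for them that move has a median of +1.6 kcal/mol, and eight of ten lie between +0.9 kcal/mol and +1.8 kcal/mol: this step lies under the lower end of that span. On a next step computed alike the B3LYP/def2-SVP barrier and the class's median together estimate the barrier that B3LYP-D3(BJ)/def2-SVP would give, allowance 0.7 kcal/mol: it held in eight of ten or more of these steps. The bare distance between this step's two barriers is 0.7 kcal/mol; after the median is added the sum, 20.9 kcal/mol, stands 0.9 kcal/mol away, outside the allowance; on this step the median added makes the miss larger, not smaller. This step is itself among the 137 steps counted. With the geometries unchanged, a better level, ωB97M-V/def2-TZVP, gives this step a barrier of 36.9 kcal/mol.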